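Notes on this one, starting at the reactant end, where every bond is as drawn. The partners are the sulfine `CC(C)/[CH:5]=[S+:6]/[O-:3]` and the alkene `C/[CH:1]=[CH:2]\c1ccoc1`, and the whole step is `CC(C)/[CH:5]=[S+:6]/[O-:3].C/[CH:1]=[CH:2]\c1ccoc1>>CC(C)[C@@H:5]1[S:6][O:3][C@@H:1](C)[C@H:2]1c1ccoc1`. As drawn, from left to right, this step is a 1,3-dipolar cycloaddition of a sulfine (a thiocarbonyl oxide) to an alkene.

Go through the atoms. In the sulfine, C5 carries an isopropyl group and one hydrogen and is double-bonded to S6. S6 is the middle atom of the dipole and is bonded to O3 as well, which leaves C5 and O3 as the two ends of the dipole. In the alkene, C1 carries the methyl group, C2 carries the furan ring, and the two groups are drawn cis across the double bond. No atom of the furan ring carries a label.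

Now compare the two sides of the drawing. C5 is bonded to C2 in the product and O3 is bonded to C1, so each end of the dipole is joined to one alkene carbon. Two bonds form, C5-C2 and O3-C1. C5-S6 drops to a single bond, and C2-C1 drops to a single bond. S6 ends up bonded to just C5 and O3, so the new ring runs C5, S6, O3, C1, C2 and back to C5: five atoms. The isopropyl group stays on C5, the methyl group on C1 and the furan ring on C2, so all three substituents end up on that ring. The transition state here is the exo one, with the methyl group as the reference group.

Now the path itself. The bond orders are of Wiberg's kind, in the IAO basis and the charges are IAO charges. Unless something else is named, an energy here is an electronic energy at B3LYP-D3(BJ)/def2-SVP in the gas phase, and a barrier is counted from the complex of the two partners. The pairs to watch are C5 with C2 and O3 with C1. At 1% of the stretch of the path in which the bonds change the electronic energy at B3LYP-D3(BJ)/def2-SVP in the gas phase is 8.7 kcal/mol above the complex of the two partners, with C5-C2 at 2.73 Å (bond order 0.05), O3-C1 at 2.58 Å (0.06).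

Where does the transition state lie? The transition state comes at 48% of the stretch of the path in which the bonds change. Judged by how far the bond changes have come, the transition state is early. How long are C5-C2 and O3-C1 at that point? At 48% of the stretch of the path in which the bonds change the electronic energy at B3LYP-D3(BJ)/def2-SVP in the gas phase is 18.7 kcal/mol above the complex of the two partners, with C5-C2 at 2.25 Å (bond order 0.36), O3-C1 at 2.09 Å (0.35).

How high is the saddle point? The calculation finds a barrier in electronic energy above the complex of the two partners at B3LYP-D3(BJ)/def2-SVP in the gas phase that comes to 18.7 kcal/mol. Right beside it stands a barrier in electronic energy above the complex of the two partners at ωB97M-V/def2-TZVP//B3LYP-D3(BJ)/def2-SVP in the gas phase that comes to 25.2 kcal/mol.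

Do C5-C2 and O3-C1 change together or one after the other? Along the path C5-C2 and O3-C1 change together. C5-C2 and O3-C1 are about equally far along at the transition state. C5-C2 is half changed at 57% of the stretch of the path in which the bonds change, and O3-C1 is half changed at 57% of that stretch. The path has a single stage.

Back to the same pairs, C5 with C2 and O3 with C1. At 97% of the stretch of the path in which the bonds change the electronic energy at B3LYP-D3(BJ)/def2-SVP in the gas phase is 16.8 kcal/mol below the complex of the two partners, with C5-C2 at 1.70 Å (bond order 0.91), O3-C1 at 1.54 Å (0.89). At 97% of that stretch the path is not yet at its end: the energy there lies 15.4 kcal/mol above the minimum at the product end of the path. The step has a reaction energy of -32.2 kcal/mol in electronic energy between the minima at the two ends of the path at B3LYP-D3(BJ)/def2-SVP in the gas phase.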